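`C[N:4]1[C:6](=[O:5])[C:8](=O)[C:3](Cl)=[C:2]1c1c(F)c(F)c(F)c(F)c1F>>C/[N:4]=[C:2](\c1c(F)c(F)c(F)c(F)c1F)[C:3](Cl)=[C:8]=O.[C-:6]#[O+:5]`

`CC(=O)c1ccc([C:2]2=[C:3](Cl)[C:8](=O)[C:6](=[O:5])[N:4]2C)cc1>>CC(=O)c1ccc(/[C:2]([C:3](Cl)=[C:8]=O)=[N:4]\C)cc1.[C-:6]#[O+:5]`

One class holds both reactions shown: taken from left to right as drawn, either one is a loss of carbon monoxide from a pyrrole-2,3-dione to an imidoylketene.

The pentafluorophenyl member and the 4-acetylphenyl member share one five-membered ring, built from N4, C6, C8, C3 and C2, and every bond change in it. On the left-hand side of each stands a single molecule, that ring compound: N4 carries a methyl group, C6 and C8 are the two ring carbonyl carbons, with O5 on C6, C3 carries chlorine, and a double bond joins C3 to C2. On the right-hand side of each stand two molecules: an open-chain imidoylketene and carbon monoxide, which is C6 and O5. The bonds that are gone are N4-C6 and C6-C8, and the ring is gone with them. N4-C2 rises to a double bond. C8-C3 rises to a double bond, and C8 keeps its oxygen as the ketene end of the chain. C3-C2 drops to a single bond. C6-O5 is drawn double on the left and triple on the right. One group is changed from one member to the other: pentafluorophenyl in the one, 4-acetylphenyl in the other. On both sides of each reaction it stands on C2, directly on an atom whose bonds change. The acetyl group of the 4-acetylphenyl member stands further off, at the far end of its benzene ring.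

The same structures, optimised at B3LYP-D3(BJ)/def2-SVP, are used for both kinds of energy, and the harmonic frequencies come from that level; two reaction energies within 1.0 kcal/mol of each other are too close to call; otherwise the more negative one is named as the lower; right-hand side less left-hand side, taken between the separate, relaxed molecules of the two sides: that is either member's reaction energy; neither the level nor the medium changes: each number is a reaction energy at B3LYP-D3(BJ)/def2-SVP in the gas phase; in the zero-point-corrected energy each molecule's electronic energy is raised by the zero-point energy of its harmonic vibrations.

In electronic energy the pentafluorophenyl member shows a reaction energy of 43.8 kcal/mol, the 4-acetylphenyl member one of 46.5 kcal/mol; the two differ by 2.7 kcal/mol, with the pentafluorophenyl member the lower.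

The pentafluorophenyl member has a reaction energy of 39.0 kcal/mol in the zero-point-corrected energy, the 4-acetylphenyl member one of 41.6 kcal/mol; the two differ by 2.6 kcal/mol, with the pentafluorophenyl member the lower.

The difference, the 4-acetylphenyl member's reaction energy less the pentafluorophenyl member's, is what a formal exchange would cost or give: the 4-acetylphenyl member's reaction forwards together with the pentafluorophenyl member's backwards.

Between electronic energy and the zero-point-corrected energy the shifts in reaction energy are -4.8 kcal/mol for the pentafluorophenyl member, -4.9 kcal/mol for the 4-acetylphenyl member: the difference goes from +2.7 kcal/mol to +2.6 kcal/mol, a change of 0.1 kcal/mol.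

In this class, where 202 pairs of 139 reactions are counted, signs aside, the median is 4.8 kcal/mol for a reaction energy's shift and 0.1 kcal/mol for a difference's change, and 0.2 kcal/mol bounds the change in eight pairs out of ten; of 150 pairs with a lower member in electronic energy, that member is still the lower in the zero-point-corrected energy in 149, the other one in none, and the call is too close in 1; this pair is part of that count.

For one more pair from the class, the difference in electronic energy serves as the estimate in the zero-point-corrected energy, to within 0.2 kcal/mol eight times out of ten; the ranking is kept in 149 of 150 ranked pairs; the 0.1 kcal/mol of a difference compares with 4.8 kcal/mol for a reaction energy on its own: at least double; the counts compare one setting with the other and give no verdict on the harmonic treatment.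

This pair's own difference changes by 0.1 kcal/mol between the two settings, within the rule's 0.2 kcal/mol; the ranking is the same both times: the pentafluorophenyl member lies lower in electronic energy and in the zero-point-corrected energy.

How often such an estimate holds was counted on some computed cases of the class; for further cases it may hold less often.

On the same geometries the more reliable ωB97M-V/def2-TZVP gives electronic reaction energies of +33.5 kcal/mol for the pentafluorophenyl member and +36.0 kcal/mol for the 4-acetylphenyl member.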